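Bonds to make in `CNC(=O)/[C:8](=[CH:1]\COC[CH:7]=[CH2:5])[CH:2]=[CH2:4]>>CNC(=O)[C:8]1=[CH:2][CH2:4][CH2:5][C@H:7]2COC[C@H:1]21`: C1-C7 and C4-C5, both new. Nothing is drawn as breaking outright: C1-C8 drops to a single bond, C2-C4 drops to a single bond, C7-C5 drops to a single bond, and C8-C2 rises to a double bond. C1 and C7 are already linked, through a chain of methylene, oxygen and methylene. The amide group sits on C8. The product as drawn holds a six-membered carbocycle fused to a five-membered ring with one oxygen in it. As drawn, from left to right, this step is an intramolecular Diels-Alder reaction. At the saddle point the ring fusion is cis.

How high is the barrier of this step? And which number deserves that name once the kind of energy or the level changes? Note to self: keep the numbers apart by what each one counts.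

Unless something else is named, an energy here is an electronic energy at ωB97M-V/def2-TZVP on geometries from B3LYP-D3(BJ)/def2-SVP in the gas phase and a barrier is counted from the reactant at its lowest located minimum. The saddle point comes out with a barrier of 23.0 kcal/mol above the reactant at its lowest located minimum, in electronic energy at ωB97M-V/def2-TZVP//B3LYP-D3(BJ)/def2-SVP in the gas phase.

Now the kinds of energy, one at a time, for that same saddle point. With zero-point energy in the count, the step carries a barrier of 23.7 kcal/mol above the reactant at its lowest located minimum, in electronic energy with zero-point energy at ωB97M-V/def2-TZVP//B3LYP-D3(BJ)/def2-SVP in the gas phase. At B3LYP-D3(BJ)/def2-SVP in the gas phase, electronic energy with zero-point energy in place of electronic energy moves the barrier, counted from the reactant at its lowest located minimum, by 0.7 kcal/mol: the two values count as about the same. Enthalpy is the next kind, and here the step has a barrier of 22.4 kcal/mol above the reactant at its lowest located minimum, in enthalpy at ωB97M-V/def2-TZVP//B3LYP-D3(BJ)/def2-SVP in the gas phase. At B3LYP-D3(BJ)/def2-SVP in the gas phase, enthalpy in place of electronic energy moves the barrier, counted from the reactant at its lowest located minimum, by 0.6 kcal/mol: the two values count as about the same. Free energy comes next, and the calculation has a barrier of 26.3 kcal/mol above the reactant at its lowest located minimum, in free energy (harmonic, 1 atm) at ωB97M-V/def2-TZVP//B3LYP-D3(BJ)/def2-SVP in the gas phase. At B3LYP-D3(BJ)/def2-SVP in the gas phase, free energy (harmonic, 1 atm) in place of electronic energy raises the barrier, counted from the reactant at its lowest located minimum, by 3.3 kcal/mol. The low modes are the next thing to treat, and the saddle point then stands at a barrier of 25.5 kcal/mol above the reactant at its lowest located minimum, in free energy (low modes after Grimme, 1 atm) at ωB97M-V/def2-TZVP//B3LYP-D3(BJ)/def2-SVP in the gas phase. At B3LYP-D3(BJ)/def2-SVP in the gas phase, free energy (low modes after Grimme, 1 atm) in place of electronic energy raises the barrier, counted from the reactant at its lowest located minimum, by 2.5 kcal/mol.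

What about the standard state? The standard state of a free energy for a dissolved species is the fixed reference concentration to which that free energy is referred, in place of a reference pressure of a gas. On that reference the step has a barrier of 26.3 kcal/mol above the reactant at its lowest located minimum, in free energy (harmonic, 1 M) at ωB97M-V/def2-TZVP//B3LYP-D3(BJ)/def2-SVP in the gas phase. At B3LYP-D3(BJ)/def2-SVP in the gas phase, free energy (harmonic, 1 M) in place of electronic energy raises the barrier, counted from the reactant at its lowest located minimum, by 3.3 kcal/mol. With the low modes treated as before, the step carries a barrier of 25.5 kcal/mol above the reactant at its lowest located minimum, in free energy (low modes after Grimme, 1 M) at ωB97M-V/def2-TZVP//B3LYP-D3(BJ)/def2-SVP in the gas phase. At B3LYP-D3(BJ)/def2-SVP in the gas phase, free energy (low modes after Grimme, 1 M) in place of electronic energy raises the barrier, counted from the reactant at its lowest located minimum, by 2.5 kcal/mol.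

Then the level. The geometries stay put, and only the method for the energy changes. On the geometries optimised at B3LYP-D3(BJ)/def2-SVP, the saddle point's and those of the minima on both sides, the barrier in electronic energy above the reactant at its lowest located minimum in the gas phase comes to 18.0 kcal/mol at B3LYP-D3(BJ)/def2-SVP, 17.4 kcal/mol at B3LYP-D3(BJ)/6-31G(d), 19.8 kcal/mol at M06-2X/6-31G(d), 21.5 kcal/mol at ωB97X-D/def2-SVP and 23.0 kcal/mol at ωB97M-V/def2-TZVP. Taking the others in turn, with B3LYP-D3(BJ)/def2-SVP as the reference, B3LYP-D3(BJ)/6-31G(d)//B3LYP-D3(BJ)/def2-SVP moves the barrier, counted from the reactant at its lowest located minimum, by no more than 0.6 kcal/mol, in electronic energy in the gas phase: the two values count as about the same. Next, with B3LYP-D3(BJ)/def2-SVP as the reference, M06-2X/6-31G(d)//B3LYP-D3(BJ)/def2-SVP gives a barrier, counted from the reactant at its lowest located minimum, that is 1.8 kcal/mol higher, in electronic energy in the gas phase. Then, with B3LYP-D3(BJ)/def2-SVP as the reference, ωB97X-D/def2-SVP//B3LYP-D3(BJ)/def2-SVP gives a barrier, counted from the reactant at its lowest located minimum, that is 3.5 kcal/mol higher, in electronic energy in the gas phase.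

Where does the step lead? The path ends with a reaction energy of -35.5 kcal/mol between the minima at the two ends of the path, in electronic energy at B3LYP-D3(BJ)/def2-SVP in the gas phase. The step delivers a reaction energy of -38.5 kcal/mol between the minima at the two ends of the path, in electronic energy at ωB97M-V/def2-TZVP//B3LYP-D3(BJ)/def2-SVP in the gas phase.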